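The forecaster in this case could see the structures, the bonds that change, the level, the medium and what was asked, and it could see no number of the calculation. The reaction as drawn is `O=[S:8]1(=O)[CH2:9][CH:7]=[C:2](C2CC2)[C@@H:5]1c1ccccc1>>O=[S:8]=O.c1ccc(/[CH:5]=[C:2](/C2CC2)[CH:7]=[CH2:9])cc1`. The step drawn here, read from left to right, is a cheletropic loss of sulfur dioxide from a 3-sulfolene to a diene.

Read from the drawing, the reactant is a ring of five atoms: S8, C9, C7, C2 and C5. S8 bears two oxygens and is bonded to both C9 and C5. C9 is a methylene end, C5 bears a phenyl group and one hydrogen, and C2 bears a cyclopropyl group. The ring double bond joins C7 and C2. Two bonds break, C9-S8 and C5-S8, and S8 departs with its two oxygens as sulfur dioxide. No bond is marked as forming. In the open-chain product C7-C2 drops to a single bond, while C9-C7 and C2-C5 rise to double bonds. The phenyl group ends on a terminal carbon of the diene, and the cyclopropyl group ends on an inner carbon.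

The forecaster reasoned that the phenyl group on C5 would delocalize the character developing at that carbon. The forecaster concluded that C5-S8 should break ahead of C9-S8. The forecaster judged C9 a plain methylene without such help, and it reasoned that C9-S8 should lag and be stretched less at the saddle. It expected an asymmetric but still concerted transition state, and it guessed a distance for each bond with C5-S8 the longer of the two. The forecaster expected the phenyl group and the conjugation to lower the cost modestly against an unsubstituted ring, and it guessed a barrier on that footing. The forecaster pictured the two bonds stretched part of the way to full separation and the diene geometry only partly developed. It concluded that the transition state should be central.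

The geometry comes first. In the calculation the ring begins with C9-S8 at 1.84 Å at the reactant end of the path and C5-S8 at 1.88 Å. The optimised saddle structure then has C9-S8 at 2.43 Å at the transition state. The forecast of 2.25 Å for C9-S8 came out 0.18 Å too short. The second breaking bond appears as C5-S8 at 2.23 Å. The forecast of 2.50 Å for C5-S8 came out 0.27 Å too long.

Distances alone leave the electronic side of the step open, and the next measures need a definition: by bond order is meant the Wiberg bond order in the IAO basis, by charge the IAO charge, at B3LYP-D3(BJ)/def2-SVP. The two departing bonds carry a bond order of 0.29 for C9-S8 at the transition state and a bond order of 0.38 for C5-S8. Within the carbon chain the computed structure has a bond order of 1.42 for C9-C7, a bond order of 1.25 for C2-C5 and a bond order of 1.45 for C7-C2. The charges at the sulfur start with 1.89 e on S8 at the reactant end of the path and pass to 1.49 e on S8 at the transition state. For the methylene end the path has -0.44 e on C9 at the reactant end of the path and -0.30 e on C9 at the transition state. At the carbon bearing the phenyl group it has -0.29 e on C5 at the reactant end of the path and -0.21 e on C5 at the transition state.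

How far have the bonds come? C9-S8 has made 62% of its change in bond order, and C5-S8 has made 48% of its change in bond order. The blind forecast that C5-S8 would break ahead of C9-S8 does not hold: C9-S8 is the one ahead. The two breaking bonds have made 55% of their change in bond order on average, and the calculation adds a synchronicity of 0.87 at the transition state. On the position of the saddle along the path, the blind forecast that the transition state would be central holds: the saddle point is central. The path runs in one stage.

Turning to the energies, the level is ωB97M-V/def2-TZVP//B3LYP-D3(BJ)/def2-SVP in the gas phase and the energies are given in electronic energy, unless something else is named; a barrier is counted from the reactant at its lowest located minimum. The step as a whole comes out with a reaction energy in electronic energy between the separate, relaxed molecules of the two sides at ωB97M-V/def2-TZVP//B3LYP-D3(BJ)/def2-SVP in the gas phase that comes to 19.2 kcal/mol. For the climb itself the calculation gives a barrier in electronic energy above the reactant at its lowest located minimum at ωB97M-V/def2-TZVP//B3LYP-D3(BJ)/def2-SVP in the gas phase that comes to 35.7 kcal/mol. The blind forecast of 31.0 kcal/mol for the barrier in electronic energy above the reactant at its lowest located minimum at ωB97M-V/def2-TZVP//B3LYP-D3(BJ)/def2-SVP in the gas phase came out 4.7 kcal/mol too low.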